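How does this molecule close its ring, and what does that take: `O=[N+]([O-])c1cccc([C:2]#[N+:7][N-:4][C:6](C2CC2)=[O:1])c1>>O=[N+]([O-])c1cccc(-[c:2]2[o:1][c:6](C3CC3)[n:4][n:7]2)c1`?

Let us begin with the bonds, reading the two drawings side by side. C2-O1 forms, and it is the one new bond; nothing breaks outright. Around it the drawn bonds shift. C2-N7 goes from a triple bond to a double bond in the ring, C6-O1 drops to a single bond, and N4-C6 gains double-bond character. The step drawn here, read from left to right, is a ring closure of an N-acyl nitrile imine to a 1,3,4-oxadiazole.

Now look at what surrounds the reacting atoms. C2 carries a phenyl ring with a nitro group, and C6 carries the cyclopropyl group. The chain between them runs through N7 and N4, and the drawing puts a positive formal charge on N7 and a negative one on N4. The product holds a five-membered ring. Three questions are open. How close has O1 come to C2 at the transition state? How far have the bonds moved by then? And how high is the climb?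

Take the distance. The optimised transition state has a C2-O1 distance of 2.31 Å at the transition state, and the path ends with a C2-O1 distance of 1.37 Å at the product end of the path.

Next, the bonds themselves. Bond orders are Wiberg bond orders in the IAO basis and charges are IAO charges, at B3LYP-D3(BJ)/def2-SVP. The calculation finds a C2-O1 bond order of 0.21 at the transition state, and C2-O1 stands at 16% of its change in bond order. Along the chain stand an N4-C6 bond order of 1.17, a C2-N7 bond order of 2.19 and a C6-O1 bond order of 1.62.

Where does that put the transition state between the two ends? This is an early transition state, and the path runs in one stage.

Has charge shifted on the two closing atoms by then? The carbon end shows C2 with a charge of 0.09 e at the reactant end of the path, and then C2 with a charge of 0.17 e at the transition state. The oxygen end shows O1 with a charge of -0.47 e at the reactant end of the path, and then O1 with a charge of -0.46 e at the transition state.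

That leaves the energy. The setting, unless another is named: electronic energy, B3LYP-D3(BJ)/def2-TZVP//B3LYP-D3(BJ)/def2-SVP, the gas phase, with a barrier measured from the reactant at its lowest located minimum. For the climb, the calculation arrives at a barrier that comes to 7.0 kcal/mol above the reactant at its lowest located minimum, in electronic energy at B3LYP-D3(BJ)/def2-TZVP//B3LYP-D3(BJ)/def2-SVP in the gas phase.

Does a continuum solvent alter this? Going from the gas phase to the SMD (solvation model based on density) continuum model of acetonitrile at B3LYP-D3(BJ)/def2-SVP, in electronic energy, raises the barrier, counted from the reactant at its lowest located minimum, by 2.0 kcal/mol.

And where does the step end? It closes with a reaction energy that comes to -31.3 kcal/mol between the reactant and the product, each at its lowest located minimum, in electronic energy at B3LYP-D3(BJ)/def2-TZVP//B3LYP-D3(BJ)/def2-SVP in the gas phase. For steps of this kind the more reliable ωB97M-V/def2-TZVP puts the reaction energy about 10 kcal/mol lower than B3LYP-D3(BJ)/def2-TZVP does, which would make it about -41 kcal/mol for this step.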